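Faced with `C1C[C@@H]2[C@]([C@@H](CCC([CH:3]=[CH2:6])=C)[C@]1(C)O)(C)CCC[C@@]2(COC(/C=C/c1ccccc1)=O)C.C1CCC([C:4]#[N+:2][O-:7])CC1>>c1cc(ccc1)/C=C/C(OC[C@@]1([C@H]2[C@@]([C@@H](CCC([C@H:3]3[CH2:6][C:4](C4CCCCC4)=[N:2][O:7]3)=C)[C@](CC2)(C)O)(CCC1)C)C)=O`, the forecaster reasoned that the terpenoid framework, its ester group and the tertiary alcohol lay far from the reacting atoms and would act mainly as spectators. The forecaster was given the drawings, the changing bonds, the method and the questions, but no number.

The substrate carries a conjugated diene on a side chain, and C3 and C6 form its vinyl end, with C6 as the terminal methylene carbon. The cyclohexyl nitrile oxide holds C4, N2 and O7 in a row, with the cyclohexyl ring on C4. In the product C6 is bonded to C4 and C3 to O7, C6-C3 becomes single, and C4-N2 goes from triple to double. The new ring has five members: one oxygen, one nitrogen and three carbons. The other alkene of the diene is unchanged in the product.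

This is a cycloaddition of a nitrile oxide to a terminal alkene.

The forecaster pictured an early transition state. It reasoned that C6 was unhindered and had a large orbital coefficient, so the carbon-carbon contact should be the tighter one. The oxygen end should make a longer, looser contact with C3, the more encumbered carbon. For the barrier, the forecaster argued that the linear nitrile oxide had to bend and that the alkene had to begin to pyramidalize. Conjugation with the neighbouring alkene should help by narrowing the frontier orbital gap. The alkyl group on the nitrile oxide should be a mild donor with only a slight effect. The forecaster concluded with one figure for the barrier and one length for each of C6-C4 and C3-O7.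

Both energies and geometries were computed with OrbMol v2, a neural network potential. The potential approximates ωB97M-V/def2-TZVPD. Energies and geometries both include a correction from a small network taught on like steps at the potential's target DFT level. Gas-phase electronic energy is meant, measured from the complex of the two partners.

How high is the step? The calculation returns a barrier of 23.5 kcal/mol. The blind forecast of 13.0 kcal/mol for the barrier lies 10.5 kcal/mol under the calculated value. For the two ends taken as a pair, the computed value is a -35.3 kcal/mol reaction energy, from start to end of the path. Only one starting arrangement and conformer of the partners was followed.

The transition state itself comes next, and GFN2-xTB gave the Wiberg bond orders and the charges. The bonds present in the reactants stand at a C6-C3 bond order of 1.63 at the saddle point, a C4-N2 bond order of 2.10 and an N2-O7 bond order of 1.37. The new contacts show a C6-C4 bond order of 0.28 and a C3-O7 bond order of 0.16. As for the two partners, the substrate has given up electron density at the transition state, and the cyclohexyl nitrile oxide has taken up electron density at the saddle point.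

The geometry of the new ring remains. The product has C6-C4 of length 1.51 Å in the path's last minimum and C3-O7 at 1.45 Å at the product end. The optimised transition state has a C6-C4 length of 2.14 Å. The guess of 2.25 Å for C6-C4 is 0.11 Å longer than the calculated value. On the oxygen side the same structure shows a C3-O7 separation of 2.35 Å at the saddle point. The forecast of 2.42 Å for C3-O7 is 0.07 Å longer than the calculated value.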